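Let us put the reaction on the board as drawn: `C1CNCc2c(OC[C:3]#[CH:5])noc2C1.C1CCC([N:4]=[N+:7]=[N-:1])CC1>>C1CCC([n:4]2[cH:5][c:3](COc3noc4c3CNCCC4)[n:1][n:7]2)CC1`. On the left we have the substrate, whose terminal alkyne runs from C5, bearing the hydrogen, to C3, which carries the methylene and its ether oxygen. Beside it stands the cyclohexyl azide, with N4 on the cyclohexane ring, N7 in the middle and N1 at the far end. On the right, the new five-membered ring holds N4 bonded to C5 and N1 bonded to C3, and the new bonds are C5-N4 and C3-N1.

As drawn, the step is a cycloaddition of an azide to a terminal alkyne that gives the 1,4-triazole.

Before we look at any numbers, let us follow a forecast. The forecaster had the structures, the changing bonds, the method and the questions, and no number. The forecaster reasoned that both new bonds would develop in a single step. The forecaster expected much of the barrier to come from bending the azide and the alkyne away from linearity. It judged that the oxygen near the alkyne would give only a mild inductive pull. It thought the cyclohexyl group would bring no strong orbital advantage. The forecaster expected weak contacts between the partners to raise the barrier slightly. The forecaster concluded that the barrier should be that of a plain alkyl azide meeting an unactivated terminal alkyne. The forecaster expected N4 to attack the open terminal carbon C5, and that contact should become fairly short. The forecaster reasoned that the chain on C3 and the bend of the azide would leave C3-N1 the longer of the two.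

Now we turn to the calculation. The energies and geometries are those of a neural network potential named OrbMol v2. The potential stands in for ωB97M-V with def2-TZVPD. Geometries and energies both include a correction from a small network trained on similar steps at the potential's target DFT level. The measure is gas-phase electronic energy, from the partners' complex.

The height we want comes out as a 25.2 kcal/mol barrier. The blind guess of 22.0 kcal/mol for the barrier turned out 3.2 kcal/mol too low. For the step as a whole we note a reaction energy of -70.1 kcal/mol, from one end of the path to the other. Only one starting conformer and arrangement of the partners was followed.

Let us look at the transition state itself. GFN2-xTB supplied both the charges and the Wiberg bond orders. The forming bonds show a bond order of 0.29 for C5-N4 at the transition state and a bond order of 0.26 for C3-N1. Within the alkyne and the azide we read a bond order of 2.57 for C5-C3, a bond order of 1.45 for N4-N7 and a bond order of 2.10 for N7-N1.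

For scale, we write the finished ring beside it, with C5-N4 measuring 1.34 Å at the product end of the path and C3-N1 measuring 1.36 Å at the product end of the path. Back at the saddle point, we mark C5-N4 measuring 2.08 Å at the transition state. The forecast of 2.12 Å for C5-N4 was 0.04 Å too long. Across the forming ring, we mark C3-N1 measuring 2.20 Å at the saddle. The guess of 2.22 Å for C3-N1 turned out 0.02 Å too long.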